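Read by their atom labels, the bonds to be made and broken are all in the drawn step: `[CH:6]#[N+:3][CH2-:2].c1cncc([C:4]#[CH:7])c1>>c1cncc([C:4]2=[CH:7][CH2:2][N:3]=[CH:6]2)c1`. The step drawn here, read from left to right, is a 1,3-dipolar cycloaddition of a nitrile ylide to an alkyne. Two bonds form here, C6-C4 and C2-C7, and none breaks. The ylide is a chain of three atoms: C6 bears one hydrogen and a triple bond to N3, N3 carries the formal positive charge, and C2 is a methylene end with the formal negative charge. The alkyne partner is a pyridine ring with a terminal ethynyl group at a carbon meta to the ring nitrogen. C4 is the alkyne carbon bonded to that ring, and C7 is the alkyne carbon with one hydrogen. The hydrogen-bearing end of the ylide, C6, joins the ring-bearing carbon C4, and the methylene end C2 joins C7. C4-C7 is a triple bond in the alkyne and a double bond in the product. New in the product is a neutral five-membered ring of C6, N3, C2, C7 and C4, with a double bond from C6 to N3, a ring methylene at C2, and the pyridine ring on C4. The geometries come from B3LYP-D3(BJ)/def2-SVP; the barriers, electronic energies in the gas phase, count from the separated molecules. 6.5 kcal/mol at B3LYP-D3(BJ)/def2-SVP, 7.8 kcal/mol at B3LYP-D3(BJ)/def2-TZVP: this step's barrier moves by +1.3 kcal/mol between the two. Eight of ten of the 415 steps of its class computed alike show a move between +1.3 kcal/mol and +2.2 kcal/mol, with a median of +1.6 kcal/mol: this step lies at the lower edge of that span. The barrier at B3LYP-D3(BJ)/def2-TZVP of a next step computed alike is estimated by its barrier at B3LYP-D3(BJ)/def2-SVP with the class's median added, give or take 0.6 kcal/mol: among the steps counted the allowance covered eight of ten or more. Taken as it is, this step's barrier at B3LYP-D3(BJ)/def2-SVP misses the one at B3LYP-D3(BJ)/def2-TZVP by 1.3 kcal/mol; with the median added the sum reads 8.1 kcal/mol and misses by 0.3 kcal/mol: within the allowance. The 415 steps counted include this step.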